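Two new bonds have to be made in `CC(=O)[C:2]#[N+:1][O-:4].CC[C:9](C)=[CH2:3]>>CC[C@:9]1(C)[C:2](C(C)=O)=[N:1][O:4][CH2:3]1`: C2-C9 and O4-C3. The step drawn here, read from left to right, is a 1,3-dipolar cycloaddition of a nitrile oxide to an alkene.

The nitrile oxide `CC(=O)[C:2]#[N+:1][O-:4]` is drawn with a triple bond between C2 and N1, a formal positive charge on N1 and a formal negative charge on O4. C2 and O4 stand at the two ends of this three-atom chain, and they are the atoms that take up the new bonds. C2 carries one substituent, an acetyl group, whose carbonyl carbon is attached directly to it. O4 carries nothing beyond N1.

The alkene `[CH2:3]=[C:9](C)CC` has its double bond between C9 and C3. C3 is a methylene end with two hydrogens and no carbon substituent, while C9 carries a methyl group and an ethyl group. Each partner thus has two different ends, and the step as drawn pairs them in one way: C2, with its acetyl group, meets C9, with its methyl and ethyl groups, and O4 meets the methylene carbon C3.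

Nothing is lost outright in the drawn structures. C2-N1 drops to a double bond, and C9-C3 drops to a single bond. N1-O4 is drawn as a single bond on both sides of the arrow, and the formal charges on N1 and O4 are gone from the product.

That product, `CC[C@@:9]1(C)[CH2:3][O:4][N:1]=[C:2]1C(C)=O`, is a five-membered ring. Going round it, one meets C9, C2, N1, O4 and C3, and C3 is joined back to C9. C9 is now bonded to four carbons: those of the methyl and ethyl groups, C2 and C3. It has no hydrogen and is drawn with a defined configuration. C2 keeps its acetyl group, whose carbonyl stays as it was, and C3 remains a methylene group, now lying between O4 and C9.

At the saddle point the reacting atoms C2, N1, O4, C3 and C9 form a ring of five atoms.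

Energies are electronic, at B3LYP-D3(BJ)/def2-SVP in the gas phase, counted from the complex of the two partners; how far a bond has come means the share made of its change in Wiberg bond order between the path's two ends. This step's barrier is 15.5 kcal/mol and its reaction energy -38.0 kcal/mol. The saddle point in numbers: C2-C9 2.24 Å (bond order 0.28) and O4-C3 2.40 Å (bond order 0.20). 25%: so far, on the mean, the two forming bonds have come at the saddle point; over 1,461 steps of the class, computed alike, the median is 26%, and the middle eight tenths run from 21% to 31%: this step lies inside that span. Up to a reaction energy of -34.6 kcal/mol, their median, these steps make up the more downhill half, with saddle points at a median of 24%; the other half at 29%: in this class the bonds have come less far at the saddle points of the more downhill steps; this step is of the more downhill half. Three classes computed alike, in the order of their median reaction energies, each with that median and with the median of how far the bonds have come at its saddle points: this step's own class, 1,461 steps: -34.6 kcal/mol, 26%; 68 steps of the kind a [2+2] cycloaddition of two ketenes to a cyclobutane-1,3-dione: -27.8 kcal/mol, 39%; 409 steps of the kind a retro-hetero-Diels-Alder loss of carbon dioxide from a 3,6-dihydro-2-pyranone to a diene: -0.4 kcal/mol, 53%. In this step's class the bonds have come within 5 points of the class's median in eight of ten or more of the steps: so much to allow for on a next step of the class; less far the more downhill that next step is. For steps of this kind the more reliable ωB97M-V/def2-TZVP puts the reaction energy about 10 kcal/mol lower than B3LYP-D3(BJ)/def2-SVP does, which would make it about -48 kcal/mol for this step. At ωB97M-V/def2-TZVP the median reaction energy for this step's class would be about -45 kcal/mol in place of -34.6 kcal/mol.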